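`CC(=O)[N-:5]/[N+:3](C)=[N:1]/C.COC(=O)[CH:2]=[CH2:8]>>COC(=O)[C@H:2]1[N:1](C)[N:3](C)[N:5](C(C)=O)[CH2:8]1`

`CC(=O)[N-:5]/[N+:3](C)=[N:1]/C.C[CH:2]=[CH2:8]>>CC(=O)[N:5]1[N:3](C)[N:1](C)[C@H:2](C)[CH2:8]1`

Taken from left to right as drawn, each of the two reactions is a 1,3-dipolar cycloaddition of an azimine to an alkene.

One group is swapped between the two drawings: the methoxycarbonyl member has a methoxycarbonyl group on C2, and the methyl member has a methyl group on that carbon. Each left-hand side holds two separate molecules. One is the azimine, an open chain of three nitrogens with N3 in the middle. N1 and N3 each bear a methyl group, and N5 bears an acetyl group. N3 carries a formal plus charge and N5 a formal minus charge. The other molecule is the alkene, with C2 double-bonded to C8, the methylene end. Each right-hand side holds one molecule: a five-membered ring of three nitrogens and two carbons, with no formal charges. Its ring runs from N1 through N3, N5, C8 and C2 back to N1. Two new bonds stand there, N1-C2 and N5-C8. N1-N3 drops to a single bond, and C2-C8 drops to a single bond. The swapped group sits directly on C2 on both sides, so it stands on an atom whose bonds change. On the right-hand side, that carbon holds the new bond to N1 and the group hangs off the ring there.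

Lower means further towards the negative; at 1.0 kcal/mol or less apart, two reaction energies are too close to call; only the medium changes; the reaction energies stay electronic and at B3LYP-D3(BJ)/def2-SVP; the four numbers rest on the structures optimised in the gas phase; for both members the reaction energy is taken between the separate, relaxed molecules of the two sides, right-hand side less left-hand side.

The reaction energies in the gas phase are -48.0 kcal/mol (the methoxycarbonyl member) and -44.9 kcal/mol (the methyl member), so that the methoxycarbonyl member lies 3.1 kcal/mol lower.

In a conductor-like polarizable continuum model of acetonitrile, -41.8 kcal/mol is computed as the reaction energy of the methoxycarbonyl member, -39.8 kcal/mol as that of the methyl member; the difference comes to 2.0 kcal/mol, and the lower value belongs to the methoxycarbonyl member.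

Subtracting the methoxycarbonyl member's reaction energy from the methyl member's gives the energy of a formal exchange: the methyl member's reaction forwards, the methoxycarbonyl member's backwards.

Between the gas phase and the conductor-like model of acetonitrile the shifts in reaction energy are +6.2 kcal/mol for the methoxycarbonyl member, +5.1 kcal/mol for the methyl member; that takes the difference from +3.1 kcal/mol to +2.0 kcal/mol: a change of 1.1 kcal/mol.

For 300 counted pairs from 222 reactions of the class, by size, reaction energies shift by 6.1 kcal/mol in the median and differences change by 1.0 kcal/mol; eight in ten differences change by no more than 1.8 kcal/mol; for the 235 pairs that can be ranked in the gas phase, the ranking in the conductor-like model of acetonitrile is the same in 204, reversed in 1 and too close to call in 30; this pair was itself counted for the class.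

For a pair of the class that was not counted, take the difference in the conductor-like model of acetonitrile to be its value in the gas phase: within 1.8 kcal/mol of that value eight times out of ten; of the 235 ranked pairs the ranking survives in 204; a difference changes by 1.0 kcal/mol in the median, a reaction energy on its own shifts by 6.1 kcal/mol: at least twice as much; agreement between the two settings is counted; the accuracy of the continuum model is a separate matter.

In this pair the difference changes by 1.1 kcal/mol, within the rule's 1.8 kcal/mol; the methoxycarbonyl member stays the lower member, in the gas phase and in the conductor-like model of acetonitrile.

How often such an estimate holds was counted on some computed cases of the class; for further cases it may hold less often.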